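As drawn, glycolaldehyde `O=[CH:5][CH2:4]O` carries a hydroxyl group on the methylene carbon C4, and C4 is bonded to the formyl carbon C5. Acetamide `C[C:6](N)=[O:1]` has a carbonyl carbon C6 bearing a methyl group and an amino group, with the carbonyl oxygen O1 attached to it. In the product `C[C@@:6](N)([CH2:4]O)[O:1][CH:5]=O` the carbon C6 holds four different substituents: methyl, amino, hydroxymethyl and formyloxy. Reading the two sides against each other gives the list of changes. The bond C4-C5 breaks. The bond C4-C6 forms, and C5-O1 forms. The bond C6-O1 drops to a single bond. The reacting atoms C4, C5, O1 and C6 form a ring of four atoms at the transition state, and neither a catalyst nor a further molecule takes part.

The forecaster reasoned that trading a carbon-carbon single bond within such a four-centre arrangement would be costly. It reasoned that the amide would give up its internal stabilisation and that no good leaving group or nucleophile would drive the cleavage. The forecaster judged that the hydroxyl group on C4 would give the departing fragment only weak support, and that the amino group would make C6 a poor electrophile. A barrier above that of ordinary additions was therefore expected. The product was expected to be hardly more stable than the reactants, so the transition state should resemble the product. As to sequence, the forecaster argued that O1 would attack C5 first and that C4-C5 would stretch only afterwards. The forecaster pictured a path through one saddle point that would nevertheless run in two stages.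

Two conventions are needed for the path. On energies, energies are given in electronic energy at B3LYP-D3(BJ)/def2-SVP in the gas phase, unless something else is named, and a barrier is counted from the complex of the two partners. On bonding, by bond order is meant the Wiberg bond order in the IAO basis.

The place to begin is the reactant end of the path, where the oxygen and the formyl carbon are the pair to watch: at 1% of the stretch of the path in which the bonds change the electronic energy at B3LYP-D3(BJ)/def2-SVP in the gas phase is 26.1 kcal/mol above the complex of the two partners, with C4-C6 at 2.67 Å (bond order 0.01), C5-O1 at 2.09 Å (0.13), C4-C5 at 1.57 Å (0.93). The next question is where the summit stands along this stretch. In the calculation the transition state lies at 51% of the stretch of the path in which the bonds change. The blind forecast that the transition state would be late does not hold: judged by how far the bond changes have come, the transition state is central.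

How high is that summit? The optimised saddle point corresponds to a 73.3 kcal/mol barrier in electronic energy above the complex of the two partners at B3LYP-D3(BJ)/def2-SVP in the gas phase, and a single-point refinement gives a 73.9 kcal/mol barrier in electronic energy above the complex of the two partners at ωB97M-V/def2-TZVP//B3LYP-D3(BJ)/def2-SVP in the gas phase. Regarding the height, the blind forecast of 58.0 kcal/mol for the barrier in electronic energy above the complex of the two partners at B3LYP-D3(BJ)/def2-SVP in the gas phase came out 15.3 kcal/mol too low.

What remains is the carbon-carbon exchange at the product end, where the position of C4 between its two carbon neighbours deserves attention: at 98% of the stretch of the path in which the bonds change the electronic energy at B3LYP-D3(BJ)/def2-SVP in the gas phase is 30.0 kcal/mol above the complex of the two partners, with C4-C6 at 1.65 Å (bond order 0.91), C5-O1 at 1.35 Å (1.02), C4-C5 at 2.48 Å (0.01).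

The sequence of the bond changes is a separate matter. For the individual bonds, C5-O1 is half changed at 42% of the stretch of the path in which the bonds change, and C4-C5 is half changed at 48% of that stretch. The blind forecast that C5-O1 would change before C4-C5 along the path has the numbers leaning in its favour: they put C5-O1 ahead, though not by enough on every measure for a firm call. On the overall form of the path, the forecast that the path would run in two stages does not hold: the path runs in one stage.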